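`COc1ccc([C:8]2=[CH:2][C:4](=O)[C@H:3]2C#N)cc1`

A para-methoxyphenyl group is attached to C8 and a cyano group to C3, and C8 and C3 are directly bonded to each other. C3 also carries a hydrogen and is the one stereogenic centre of the molecule as drawn. C2, the other ring neighbour of C8, carries a hydrogen, and C4 carries the carbonyl oxygen. The reactant `COc1ccc([C:8]2=[CH:2][C:4](=O)[C@H:3]2C#N)cc1` is a cyclic ketone with four carbon atoms in its ring and one carbon-carbon double bond in that ring. Going round the ring, the atoms stand in the order C8, C2, C4, C3. C8 and C2 share the drawn double bond, C4 is the ketone carbon, and C3 links C4 to C8.

The whole step, with its labels, is `COc1ccc([C:8]2=[CH:2][C:4](=O)[C@H:3]2C#N)cc1>>COc1ccc(/[C:8]([CH:2]=[C:4]=O)=[CH:3]\C#N)cc1`. In it, C4-C3 breaks and the ring opens. C4-C2 rises to a double bond, C8-C3 rises to a double bond, and C2-C8 drops to a single bond. No bond forms between atoms that were unconnected in the reactant.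

The product `COc1ccc(/[C:8]([CH:2]=[C:4]=O)=[CH:3]\C#N)cc1` is an open-chain ketene. Its carbon chain runs C3, C8, C2, C4, and the oxygen stays on C4, now the central carbon of the ketene unit. C2 keeps its hydrogen. The cyano group and the hydrogen stay on C3, which is now an alkene carbon at one end of the chain and has lost its stereogenic centre. The stereochemical feature of the product is the double bond at C3, drawn with a defined geometry. The para-methoxyphenyl group stays on C8, the branching atom bonded to both C2 and C3, and its ring and methoxy group are the same in both structures as drawn.

This reaction's class has a card, which rests on 45 reactions of our own computing; each is, as drawn, an electrocyclic ring opening of a cyclobutenone to a vinylketene, and has a path that joins its two ends; all of them are computed here along the path that forms the new stereogenic double bond in the (Z) form, start from a cyclobutenone with a group at position 4, and have an aryl or hetaryl group as their varied group. A barrier counts from the minimum at the reactant end of the path; all energies are electronic, at ωB97M-V/def2-TZVP//B3LYP-D3(BJ)/def2-SVP in the gas phase. From 21.7 kcal/mol to 32.7 kcal/mol run the middle eight tenths of the card's barriers; the median of all is 26.0 kcal/mol. The card's test on itself: each member is left out in turn and given the median of the others; the mean absolute error is 3.2 kcal/mol, and 42% of the estimates lie within two kcal/mol. This reaction's own estimate, made without it, is 26.0 kcal/mol. The barrier from the calculation itself is 21.2 kcal/mol. That lies under the lower end of the span of the card's middle eight tenths. The estimate is 4.8 kcal/mol too high; this miss is larger than the card's mean error, 3.2 kcal/mol. At the saddle point, for C4-C3 eight of ten of the card's reactions have 2.09 Å to 2.17 Å, the card estimates 2.13 Å, and the calculation gives 2.13 Å. As judged by how far its bonds have changed, the saddle point is central.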